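Note to self: in `CN(C)C(=O)C(C)(C)[C@:9]1([Cl:6])[N:3]=[N:2]1>>CN(C)C(=O)C(C)(C)[C:9][Cl:6].[N:3]#[N:2]` the bonds to track are C9-N3 and C9-N2, and both break. As drawn, from left to right, this step is a loss of dinitrogen from a diazirine to a carbene.

The reactant is a three-membered ring of C9, N2 and N3, with N2 and N3 joined by a double bond. C9 is the single carbon of that ring. Outside the ring it carries the chlorine Cl6 and one carbon substituent, an unlabelled quaternary carbon. That quaternary carbon holds two methyl groups and the carbonyl carbon of a dimethylamide group, which places the amide one carbon away from C9. The right-hand side has two molecules, and the drawing gives C9 no new partner. In the carbene the ring is gone, and C9 has two bonds, one to Cl6 and one to the quaternary carbon. N2 and N3 leave as free dinitrogen, joined to each other by a triple bond.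

Gas phase, electronic energies, barriers from the reactant at its lowest located minimum; the geometries come from B3LYP-D3(BJ)/def2-SVP. 34.8 kcal/mol at B3LYP/def2-SVP, 35.1 kcal/mol at B3LYP-D3(BJ)/def2-SVP: this step's barrier moves by +0.3 kcal/mol between the two. In its class, 57 steps computed alike, the same change comes to -0.2 kcal/mol in the median and to between -0.9 kcal/mol and +0.7 kcal/mol in eight of ten: this step lies inside that span. In the median the class hardly moves, by -0.2 kcal/mol: what matters is the allowance; for a next step computed alike expect the barrier at B3LYP-D3(BJ)/def2-SVP within 0.9 kcal/mol of its barrier at B3LYP/def2-SVP plus the class's median: of the steps counted, eight of ten or more bear that out. Taken as it is, this step's barrier at B3LYP/def2-SVP misses the one at B3LYP-D3(BJ)/def2-SVP by 0.3 kcal/mol; adding the median gives 34.6 kcal/mol and leaves 0.5 kcal/mol: within the allowance; for this one step adding the median widens the miss. None of the 57 steps counted is this step.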